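What sits on the reacting atoms as drawn? The step is `CO[CH:9]=[C:2]=O.CC[C:7](C)=[C:3]=O>>CC[C@@:7]1(C)[C:2](=O)[C@H:9](OC)[C:3]1=O`. As drawn, from left to right, this step is a [2+2] cycloaddition of two ketenes to a cyclobutane-1,3-dione.

One molecule, `CO[CH:9]=[C:2]=O`, is methoxyketene. Its C9 carries one hydrogen and a methoxy group, and a double bond joins C9 to C2, the central ketene carbon. The other, `CC[C:7](C)=[C:3]=O`, is ethylmethylketene. Its C7 carries a methyl group and an ethyl group, and a double bond joins C7 to C3, the central carbon of this ketene.

Which bonds change? C9-C3 forms, joining the methoxy-bearing carbon to the central carbon of the partner. C2-C7 forms, joining the central carbon of methoxyketene to the carbon with the methyl and ethyl groups. C9-C2 drops to a single bond, and C7-C3 drops to a single bond.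

What ring results? In `CC[C@:7]1(C)[C:3](=O)[C@@H:9](OC)[C:2]1=O` the four carbons C7, C2, C9 and C3 make a four-membered ring in that order. C2 and C3 are the two carbonyl carbons, linked through C9 on one side and through C7 on the other.

The barriers told here are electronic energies, all at B3LYP-D3(BJ)/def2-SVP; a barrier is counted from the separated molecules; every structure stays as optimised in the gas phase; a solvent model changes the energy alone.

For this step the calculation gives a barrier of 12.7 kcal/mol in the gas phase and of 10.9 kcal/mol in a conductor-like polarizable continuum model of toluene: the change of medium shifts the barrier by -1.8 kcal/mol.

Among the steps counted for the class, 51 in all, the barrier shifts by a median of -2.5 kcal/mol, in eight of ten steps by -3.5 kcal/mol to -1.7 kcal/mol; this step is one of the counted; it lies within that span.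

Where a further step of this class comes in, take 2.5 kcal/mol off the value in the gas phase, and the result estimates that step's barrier in the conductor-like model of toluene, plus or minus 1.0 kcal/mol (so far does the span reach from its median); the margin takes up the spread of the shift: how near a continuum model comes to a real solvent is another matter.

Carried out on this step, the rule gives 12.7 kcal/mol less 2.5 kcal/mol, that is 10.2 kcal/mol; the barrier computed in the conductor-like model of toluene is 10.9 kcal/mol, and that leaves 0.7 kcal/mol, inside the margin; the barrier in the gas phase, left as it is, lies 1.8 kcal/mol from the value computed in the conductor-like model of toluene.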